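Start with what sits at the reacting atoms. In `[F:5][C:3][F:6]`, difluorocarbene, C3 carries F5 and F6 and nothing else. In `CN(C)C(=O)C(C)(C)[C:1]#[CH:8]`, C1 and C8 are the two carbons of a terminal triple bond: C8 carries one hydrogen, and C1 is joined to a quaternary carbon with two methyl groups and the carbonyl carbon of a dimethylamide group. The drawn product is `CN(C)C(=O)C(C)(C)[C:1]1=[CH:8][C@:3]1([F:5])[F:6]`.

The step drawn here, read from left to right, is an addition of a singlet carbene to an alkyne (a cyclopropene forms).

Two bonds form, C3-C8 and C3-C1, and both of them end on the one carbene carbon, C3. Between the alkyne carbons, C8-C1 is drawn triple on the left and double on the right. New in the product is a three-membered ring of C1, C3 and C8 with that double bond inside it. C3 now bears two ring bonds beside F5 and F6, and the dimethylamide group stands one carbon away from the ring.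

Both barriers count from the separated molecules, at B3LYP-D3(BJ)/def2-SVP in the gas phase, with geometries and harmonic frequencies of that level; in this class two molecules meet at the saddle point. The energy that vibrations keep at absolute zero, the zero-point energy, differs between starting point and saddle point: that difference is added to the electronic barrier. With zero-point energy the barrier of this step reads 6.3 kcal/mol, in electronic energy 5.7 kcal/mol: they differ by the correction, +0.6 kcal/mol. The class is counted over 94 steps: their median correction is +0.8 kcal/mol, and four in five of them fall between +0.6 kcal/mol and +0.9 kcal/mol; the step told here lies at the lower end of that range. To estimate a further step of this class, add 0.8 kcal/mol to its electronic barrier and expect to be within 0.2 kcal/mol, as for at least four in five counted steps. Applied here the rule yields 6.5 kcal/mol, the calculation 6.3 kcal/mol; that leaves 0.2 kcal/mol, which is inside the margin. This step's electronic barrier is better taken from ωB97M-V/def2-TZVP, which on the same geometries gives 13.1 kcal/mol.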